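Which bonds have to be made and broken in `C[C:2](=O)[O:8]/[CH:1]=[CH:6]\[CH:5]=[N:9]\c1ccccc1Cl>>C[C:2](=O)[N:9](c1ccccc1Cl)/[CH:5]=[CH:6]\[CH:1]=[O:8]`, and how high is the barrier?

As drawn, from left to right, this step is a 1,5-shift of an acyl group from oxygen to nitrogen. One bond forms, N9-C2, and one bond breaks, O8-C2; the other changes are changes of bond order along the chain that links these two atoms.

Start with the reactant. C2 is the carbonyl carbon of an acetyl group: it bears a methyl group and a doubly bonded oxygen, and its third partner is O8, in an ester linkage. O8 stands on C1, one end of the carbon-carbon double bond between C1 and C6. C6 is joined by a single bond to C5, and C5 is the carbon of an imine, doubly bonded to N9. C1, C6 and C5 each carry one hydrogen. O8 and C5 stand cis across the double bond between C1 and C6. N9 bears no hydrogen: its other substituent is a phenyl ring with a chlorine on the ring carbon next to the one attached to N9. The five atoms O8, C1, C6, C5 and N9 make an open chain, and C2 is attached at its oxygen end.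

Along that chain, N9-C5 drops to a single bond, C5-C6 rises to a double bond, C6-C1 drops to a single bond, and C1-O8 rises to a double bond. The product is new in two places: an amide at N9, which now bears the acetyl group, the chlorophenyl ring and C5, and an aldehyde at C1. N9 and C1 stand cis across the new double bond between C5 and C6.

Barriers from the reactant at its lowest located minimum, in electronic energy, in the gas phase, on geometries optimised at B3LYP-D3(BJ)/def2-SVP. The barrier of this step: 16.6 kcal/mol at M06-2X/def2-TZVP; 14.7 kcal/mol at ωB97M-V/def2-TZVP; the move, -1.9 kcal/mol. That move has a median of -0.8 kcal/mol in its class (96 steps computed alike) and runs from -1.8 kcal/mol to -0.5 kcal/mol in eight of ten: this step lies under the lower end of that span. A next step of this class computed alike: its barrier at M06-2X/def2-TZVP plus the class's median, give or take 1.0 kcal/mol, is what to expect at ωB97M-V/def2-TZVP: it held in eight of ten or more of these steps. This step's own sum, 15.8 kcal/mol, misses its barrier at ωB97M-V/def2-TZVP by 1.1 kcal/mol: more than the allowance; taken as it is, the barrier at M06-2X/def2-TZVP misses that at ωB97M-V/def2-TZVP by 1.9 kcal/mol; this step is one of the 96 steps counted.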